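`[CH2:5]=[N+:6]=[N-:1].CCOC(=O)C[C:8]#[CH:9]>>CCOC(=O)C[C:8]1=[CH:9][CH2:5][N:6]=[N:1]1`

`[CH2:5]=[N+:6]=[N-:1].c1cncc(C[C:8]#[CH:9])c1>>c1cncc(C[C:8]2=[CH:9][CH2:5][N:6]=[N:1]2)c1`

The pair shown is made of two reactions of a single class: from left to right as drawn, a 1,3-dipolar cycloaddition of a diazo compound to an alkyne each time.

Both the ethoxycarbonyl member and the 3-pyridyl member start from diazomethane, in which C5 carries a double bond to N6 and N6 a double bond to N1, with a formal positive charge on N6 and a formal negative charge on N1. The second molecule on the left-hand side is in each case a terminal alkyne with the triple bond C8-C9: C9 bears a hydrogen atom and C8 bears a methylene carbon. The right-hand side of each member is one molecule containing a ring of five atoms: C8, C9, C5, N6 and N1. The new bonds are C5-C9 and N1-C8. C5-N6 drops to a single bond, C9-C8 drops to a double bond, and the formal charges on N6 and N1 are gone. No pair of atoms loses its bond altogether. The changed group is the one attached to the methylene carbon: an ethoxycarbonyl group in the ethoxycarbonyl member, a 3-pyridyl group in the 3-pyridyl member. On both sides of each reaction, that methylene carbon separates the group from C8.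

A difference of 1.0 kcal/mol or less is too close to call; above that, the lower reaction energy is the more negative or less positive one; structures are not part of the comparison: reactants and products are the gas-phase ones in both media; neither the kind of energy nor the level changes: each number is an electronic reaction energy at B3LYP-D3(BJ)/def2-SVP; both reaction energies are defined alike: the difference between the separate, relaxed molecules of the two sides, with the left-hand side subtracted.

In the gas phase the reaction energy of the ethoxycarbonyl member is -57.8 kcal/mol and that of the 3-pyridyl member -56.6 kcal/mol; the two differ by 1.2 kcal/mol, with the ethoxycarbonyl member the lower.

The ethoxycarbonyl member has a reaction energy of -57.4 kcal/mol in a conductor-like polarizable continuum model of toluene, the 3-pyridyl member one of -57.0 kcal/mol: a difference of 0.4 kcal/mol, too close to call.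

The difference, the 3-pyridyl member's reaction energy less the ethoxycarbonyl member's, is what a formal exchange would cost or give: the 3-pyridyl member's reaction forwards together with the ethoxycarbonyl member's backwards.

The step from the gas phase to the conductor-like model of toluene changes the reaction energy of the ethoxycarbonyl member by +0.4 kcal/mol and that of the 3-pyridyl member by -0.4 kcal/mol; that takes the difference from +1.2 kcal/mol to +0.4 kcal/mol: a change of 0.8 kcal/mol.

The count for this class covers 329 pairs built from 315 reactions: by size, reaction energies shift by 0.5 kcal/mol in the median and differences change by 0.3 kcal/mol; eight in ten differences change by no more than 0.8 kcal/mol; 261 pairs can be ranked in the gas phase, and in the conductor-like model of toluene the ranking is unchanged in 241, reversed in none and lost, as too close, in 20; this pair was itself counted.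

Given a further pair from this class, take the difference in the conductor-like model of toluene to be its value in the gas phase: within 0.8 kcal/mol of that value eight times out of ten; in 241 of the 261 ranked pairs the lower member stays the same; single reaction energies are shifted more, but less than twice as much: 0.5 kcal/mol against 0.3 kcal/mol in the median; what is measured is the change of medium, not the error of the continuum model.

Carried over unchanged, this pair's difference would be off by 0.8 kcal/mol, within the 0.8 kcal/mol allowed; the ranking that can be given in the gas phase, with the ethoxycarbonyl member lower, is too close to call in the conductor-like model of toluene.

How often such an estimate holds was counted on some computed cases of the class; for further cases it may hold less often.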